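A: The forecaster thought of the four-membered ring before anything else.

B: Which ring? Show me the step.

A: Here it is, as drawn: `O=[C:9]1[CH:7]=[C:5](c2ccccc2F)[C@H:8]1Cl>>O=[C:9]=[CH:7]/[C:5](c1ccccc1F)=[CH:8]/Cl`

A: The step drawn here, read from left to right, is an electrocyclic ring opening of a cyclobutenone to a vinylketene.

B: Read the structures for me.

A: The ring on the left holds C9, C7, C5 and C8. C9 carries the carbonyl oxygen, C8 carries the chlorine and C5 carries the fluorophenyl group. C9-C8 breaks, so the ring opens. C9-C7 rises to a double bond, C5-C8 rises to a double bond, and C7-C5 drops to a single bond.

B: What did the forecaster make of the height of the barrier?

A: The forecaster reasoned that the ring would still need a push, since the vinylketene would lack conjugation at the transition state.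

B: And the substituents?

A: The forecaster expected two features to lower the barrier. The chlorine on C8 should rotate outward and donate into the breaking bond. The fluorophenyl group on C5 should extend conjugation in the emerging array. The forecaster judged that the ortho fluorine would matter little. The forecaster guessed a figure for the barrier from these two features.

B: What about the shape of the transition state?

A: The forecaster expected C9-C8 to be stretched past its reactant value and still short of full separation, and it guessed a figure for that distance too. The forecaster judged the transition state central, since the ketene and the new double bond would be only partly developed.

B: Now the calculation. What is the footing for the energies?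

A: What follows is free energy (low modes after Grimme, 1 atm) at ωB97M-V/def2-TZVP on geometries from B3LYP-D3(BJ)/def2-SVP in the gas phase wherever nothing else is named, with each barrier counted from the minimum at the reactant end of the path.

B: How high is the climb, then?

A: The calculation gives a barrier of 26.4 kcal/mol in free energy (low modes after Grimme, 1 atm) above the minimum at the reactant end of the path at ωB97M-V/def2-TZVP//B3LYP-D3(BJ)/def2-SVP in the gas phase. The blind forecast of 26.0 kcal/mol for the barrier in free energy (low modes after Grimme, 1 atm) above the minimum at the reactant end of the path at ωB97M-V/def2-TZVP//B3LYP-D3(BJ)/def2-SVP in the gas phase was 0.4 kcal/mol too low, which counts as a hit.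

B: Does anything stand between the two ends of the path?

A: The path has a single stage, and its transition state has a single imaginary frequency of 558i cm-1.

B: How do the two ends compare?

A: The calculation arrives at a reaction energy in free energy (low modes after Grimme, 1 atm) between the minima at the two ends of the path at ωB97M-V/def2-TZVP//B3LYP-D3(BJ)/def2-SVP in the gas phase that comes to 3.0 kcal/mol.

B: Now the bond that breaks.

A: The optimised structures take it from C9-C8 at 1.57 Å at the reactant end of the path to C9-C8 at 2.13 Å at the transition state. The forecast of 2.10 Å for C9-C8 was 0.03 Å too short, which counts as a hit.

B: What do the charges and the bond orders say?

A: The charges are IAO charges and the bond orders are of Wiberg's kind, in the IAO basis, at B3LYP-D3(BJ)/def2-SVP. At one end of the breaking bond we have C8 with a charge of -0.15 e at the reactant end of the path, and next comes C8 with a charge of -0.25 e at the transition state.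

B: And the carbonyl carbon at the other end?

A: There stands C9 with a charge of 0.37 e at the reactant end of the path, and next comes C9 with a charge of 0.40 e at the transition state.

B: Give me all four bonds that change.

A: The transition state has C9-C8 with a bond order of 0.38 and C9-C7 with a bond order of 1.36. Beside them stand C5-C8 with a bond order of 1.31 and C7-C5 with a bond order of 1.33. C9-C8 stands at 62% of its change in bond order.

B: So what is the look of the transition state?

A: On that question, the blind forecast that the transition state would be central does not hold: the transition state is late.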